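`N#Cc1ccc(-c2cccc[c:5]2[N+:1]#[C-:8])cc1`

Which of the bonds among C5, N1 and C8 have to be made and broken in `N#Cc1ccc(-c2cccc[c:5]2[N+:1]#[C-:8])cc1>>N#Cc1ccc(-c2cccc[c:5]2[C:8]#[N:1])cc1`?

The step drawn here, read from left to right, is a rearrangement of an isocyanide to a nitrile.

The new bond on the product side is C5-C8, and the bond that is gone is C5-N1. One bond forms and one breaks, and C5 is an end of each.

What is the molecule on the left? It is built from two benzene rings joined by a single carbon-carbon bond. One ring carries a cyano group on the carbon across the ring from that junction. The other ring carries an isocyano group on C5, the ring carbon right next to the junction.

How is the isocyano group drawn? N1 stands between C5 and C8 and is triply bonded to C8, the end atom of the group. N1 carries a formal positive charge and C8 a formal negative charge.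

What is the molecule on the right? It has the same formula as the molecule on the left, and each of its two rings carries a cyano group. In the group on C5, C8 is the atom bonded to the ring, and it is triply bonded to N1, now the end atom. Neither atom carries a formal charge.

What else sits at the reacting atoms? C5 has two ring neighbours, and one of them is the junction carbon that bears the other ring. C5 carries no hydrogen on either side. On the left, C8 has N1 as its only neighbour; on the right, N1 has C8 as its only neighbour.

Electronic energies in the gas phase are used throughout; by reaction energy is meant the difference between the reactant and the product, each at its lowest located minimum; both levels are run on one set of geometries, from B3LYP-D3(BJ)/def2-SVP.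

This step's reaction energy reads -19.3 kcal/mol at B3LYP-D3(BJ)/def2-SVP and -19.9 kcal/mol at ωB97M-V/def2-TZVP, a shift of -0.6 kcal/mol.

Over 192 counted steps of this class, shifts run from -0.6 kcal/mol to -0.3 kcal/mol in eight cases of ten, with a median of -0.5 kcal/mol; among those counted, this step lies at the lower end of that span.

Given a further step of the class, the estimate of the reaction energy at ωB97M-V/def2-TZVP is the value at B3LYP-D3(BJ)/def2-SVP less 0.5 kcal/mol, allowing 0.2 kcal/mol (how far that span reaches from its median); the margin tells how well the one level can stand in for the other in this class, not how accurate either is.

Applied to this step, the rule turns -19.3 kcal/mol into -19.8 kcal/mol (less 0.5 kcal/mol); the value computed at ωB97M-V/def2-TZVP is -19.9 kcal/mol, 0.1 kcal/mol away, inside the margin.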